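`CCC(=O)c1cccc([C:1]#[N+:3][S-:2])c1.Br[C:4]#[CH:8]`

C1 of the dipole is bonded to a benzene ring, and that ring carries a propanoyl group meta to C1. N3 stands between C1 and S2, with a formal positive charge on N3 and a formal negative charge on S2. On the alkyne, C4 carries the bromine and C8 carries a hydrogen. The reaction as drawn is `CCC(=O)c1cccc([C:1]#[N+:3][S-:2])c1.Br[C:4]#[CH:8]>>CCC(=O)c1cccc(-[c:1]2[n:3][s:2][c:4](Br)[cH:8]2)c1`.

The step drawn here, read from left to right, is a 1,3-dipolar cycloaddition of a nitrile sulfide to an alkyne.

C1-C8 and S2-C4 are the two new bonds. The product carries a five-membered ring. The forecaster reasoned that a short-lived dipole of this kind should add with ease. It expected some cost for bending the triple bond at the transition state. The forecaster reasoned that the two new bonds and the ring of the product should pay that cost back strongly.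

How high is the saddle point, then? Unless something else is named, an energy here is an electronic energy at ωB97M-V/def2-TZVP on geometries from B3LYP-D3(BJ)/def2-SVP in the gas phase, and a barrier is counted from the separated molecules. The calculation gives a 12.0 kcal/mol barrier in electronic energy above the separated molecules at ωB97M-V/def2-TZVP//B3LYP-D3(BJ)/def2-SVP in the gas phase. On the height of this climb, the blind forecast of 14.0 kcal/mol for the barrier in electronic energy above the separated molecules at ωB97M-V/def2-TZVP//B3LYP-D3(BJ)/def2-SVP in the gas phase came out 2.0 kcal/mol too high, which counts as a hit.

The same saddle point carries other figures, one for each kind of energy. The first correction brings a 12.2 kcal/mol barrier in electronic energy with zero-point energy above the separated molecules at ωB97M-V/def2-TZVP//B3LYP-D3(BJ)/def2-SVP in the gas phase. The enthalpy of activation is the difference in heat content between the saddle point and the starting molecules, with the energy of their vibrations and motions included. For this step the enthalpy term appears as an 11.9 kcal/mol barrier in enthalpy above the separated molecules at ωB97M-V/def2-TZVP//B3LYP-D3(BJ)/def2-SVP in the gas phase. The free-energy treatment then yields a 22.8 kcal/mol barrier in free energy (harmonic, 1 atm) above the separated molecules at ωB97M-V/def2-TZVP//B3LYP-D3(BJ)/def2-SVP in the gas phase. A change of standard state leads to a 20.9 kcal/mol barrier in free energy (harmonic, 1 M) above the separated molecules at ωB97M-V/def2-TZVP//B3LYP-D3(BJ)/def2-SVP in the gas phase. The low modes enter next, with a 23.8 kcal/mol barrier in free energy (low modes after Grimme, 1 atm) above the separated molecules at ωB97M-V/def2-TZVP//B3LYP-D3(BJ)/def2-SVP in the gas phase. Both refinements at once give a 21.9 kcal/mol barrier in free energy (low modes after Grimme, 1 M) above the separated molecules at ωB97M-V/def2-TZVP//B3LYP-D3(BJ)/def2-SVP in the gas phase.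

Every figure so far starts from the separated molecules. The minimum at the reactant end of the path offers a second start, and from there the computed climb is a 17.1 kcal/mol barrier in electronic energy above the complex of the two partners at ωB97M-V/def2-TZVP//B3LYP-D3(BJ)/def2-SVP in the gas phase. The last of the free-energy treatments, on this second zero, has a 17.7 kcal/mol barrier in free energy (low modes after Grimme, 1 M) above the complex of the two partners at ωB97M-V/def2-TZVP//B3LYP-D3(BJ)/def2-SVP in the gas phase. The distance between the two zeros has a figure of its own. Counted from the complex of the two partners the barrier in electronic energy at B3LYP-D3(BJ)/def2-SVP in the gas phase is 7.4 kcal/mol higher than counted from the separated molecules. One caution: in a basis of this size each partner borrows the other's basis functions once the two are close, which lowers the complex and the transition state by a few kcal/mol against the separated molecules (basis-set superposition).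

The step leads to the ring. The path has a reaction energy of -86.4 kcal/mol in electronic energy between the minima at the two ends of the path at ωB97M-V/def2-TZVP//B3LYP-D3(BJ)/def2-SVP in the gas phase. The smaller basis gives a reaction energy of -78.0 kcal/mol in electronic energy between the minima at the two ends of the path at B3LYP-D3(BJ)/def2-SVP in the gas phase. The two sides show a reaction energy of -91.6 kcal/mol in electronic energy between the separate, relaxed molecules of the two sides at ωB97M-V/def2-TZVP//B3LYP-D3(BJ)/def2-SVP in the gas phase. As for the overall balance, the blind forecast of -60.0 kcal/mol for the reaction energy in electronic energy between the separate, relaxed molecules of the two sides at ωB97M-V/def2-TZVP//B3LYP-D3(BJ)/def2-SVP in the gas phase came out 31.6 kcal/mol too high.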